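Cyclopropyl member: `C1CC1/[CH:9]=[CH:2]/[CH:4]=[CH2:5].C[N:3]=[O:8]>>C[N:3]1[C@H:9](C2CC2)[CH:2]=[CH:4][CH2:5][O:8]1`

Hydrogen member: `[CH2:9]=[CH:2][CH:4]=[CH2:5].C[N:3]=[O:8]>>C[N:3]1[CH2:9][CH:2]=[CH:4][CH2:5][O:8]1`

Read from left to right, both reactions drawn here are of one class: each is a hetero-Diels-Alder reaction of a diene with a heterodienophile.

Same in both: the partner is nitrosomethane, with a methyl group on N3 and a double bond from N3 to O8, and the diene is the four-carbon chain C9, C2, C4, C5, with double bonds at C9-C2 and C4-C5 and a single bond at C2-C4. Two bonds form in both the cyclopropyl member and the hydrogen member: C9-N3 and C5-O8. No bond breaks outright. C9-C2, C4-C5 and N3-O8 each drop to a single bond, and C2-C4 rises to a double bond.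

The one change is on C9. In the hydrogen member C9 is a methylene end, and the diene is butadiene. In the cyclopropyl member one hydrogen on C9 is replaced by a cyclopropyl group, a three-membered carbon ring joined to C9 through one ring carbon. C9 is itself a reacting atom, so the group stands directly on an atom that gains a bond. C5 is a methylene end in both members.

Each product is a ring of six atoms, running N3, C9, C2, C4, C5, O8 and closing through N3-O8. In the hydrogen member's product C9 has two hydrogens. In the cyclopropyl member's product C9 has one hydrogen and the cyclopropyl group, and it is drawn as a stereocentre.

Each structure is the one optimised at B3LYP-D3(BJ)/def2-SVP, whatever the level of its energy; gaps of 1.0 kcal/mol or less are left uncalled; electronic energy and the gas phase apply to every barrier here; the two barriers have the same kind of zero: the separated molecules.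

At B3LYP/def2-SVP the calculation gives 20.2 kcal/mol for the cyclopropyl member and 17.3 kcal/mol for the hydrogen member; between the two lies a gap of 2.9 kcal/mol, the hydrogen member being the lower.

At B3LYP-D3(BJ)/def2-SVP one finds a barrier of 12.6 kcal/mol for the cyclopropyl member and of 11.6 kcal/mol for the hydrogen member; with 1.0 kcal/mol between the two, the barriers are too close to call.

From B3LYP/def2-SVP to B3LYP-D3(BJ)/def2-SVP the cyclopropyl member's barrier moves by -7.6 kcal/mol and the hydrogen member's by -5.7 kcal/mol; the gap, the hydrogen member's barrier less the cyclopropyl member's, goes from -2.9 kcal/mol to -1.0 kcal/mol: a move of 1.9 kcal/mol.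

With 509 pairs of 516 reactions of this class counted, the sizes of the moves have these medians: 7.2 kcal/mol for a barrier, 0.3 kcal/mol for a gap; for eight of ten gaps the move is 0.8 kcal/mol or less; among the 349 pairs with a called gap at B3LYP/def2-SVP the order is the same at B3LYP-D3(BJ)/def2-SVP for 322, the other way round for 2 and too close to call for 25; this pair is among those counted.

When a further pair of the class is taken up, take the gap at B3LYP/def2-SVP as the estimate of the gap at B3LYP-D3(BJ)/def2-SVP, usually to within 0.8 kcal/mol; against a gap's 0.3 kcal/mol, a barrier's own median move is 7.2 kcal/mol: twice as much or more; none of these numbers says how accurate either level is.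

This pair's gap moves by 1.9 kcal/mol, beyond the allowance of 0.8 kcal/mol; the pair's order, called at B3LYP/def2-SVP, comes too close to call at B3LYP-D3(BJ)/def2-SVP.

How often such an estimate holds was counted on some computed cases of the class; for further cases it may hold less often.

Each member's transition state is the exo one; the endo paths are not compared here. B3LYP-D3(BJ)/def2-SVP puts the barriers too low: on the same geometries ωB97M-V/def2-TZVP gives 22.2 kcal/mol for the cyclopropyl member and 21.9 kcal/mol for the hydrogen member.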